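Faced with `C[Si](C)(C)O/[C:6](=[CH:4]/[C:3](C)=[O:8])[CH3:9]>>C[Si](C)(C)O[C:6](/[CH:4]=[C:3](/C)[OH:8])=[CH2:9]`, the forecaster pictured one hydrogen travelling inside a single molecule across the conjugated skeleton. As drawn, from left to right, this step is a [1,5] sigmatropic shift of hydrogen from a methyl group, cis to the carbonyl group, to the oxygen of an enone or enal, giving a dienol.

Let us read the drawing with care. H9 is bonded to the methyl carbon C9, and C9 is bonded to C6, which also carries the silyloxy group. C6 is joined to C4 by a double bond, C4 is joined to C3 by a single bond, and C3 bears a methyl group and the carbonyl oxygen O8. We see H9-C9 break and H9-O8 form. In the same step, C9-C6 rises to a double bond, C6-C4 drops to a single bond, C4-C3 rises to a double bond and C3-O8 drops to a single bond. We end with a hydroxyl group on C3 and a methylene end on C6.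

The forecaster reasoned that the reactant kept a carbonyl group conjugated with its carbon-carbon double bond. It argued that the product traded that carbonyl group for an enol. It concluded that the step should run uphill. From that it expected a late transition state, one that would resemble the product more than the reactant. The forecaster mistakenly thought of the hydrogen as pulled from an unactivated carbon, though C9 is in fact allylic, at the γ position of the enone. It reasoned that the hydrogen had to bridge a wide gap. It judged that those two demands would set the height of the barrier. The forecaster pictured H9-C9 stretched well past a normal length at the saddle point. It expected H9-O8 to be fairly short by then.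

Now we open the calculation. The setting, unless another is named: enthalpy, B3LYP-D3(BJ)/def2-TZVP//B3LYP-D3(BJ)/def2-SVP, the gas phase, with a barrier measured from the minimum at the reactant end of the path. For the step as a whole, the calculation places a 12.9 kcal/mol reaction energy at B3LYP-D3(BJ)/def2-TZVP//B3LYP-D3(BJ)/def2-SVP in the gas phase, in enthalpy, between the minima at the two ends of the path.

Before the height of the climb itself, we ask what a surrounding medium does to it. Going from the gas phase to a conductor-like polarizable continuum model of acetonitrile at B3LYP-D3(BJ)/def2-SVP, in electronic energy, raises the barrier, counted from the minimum at the reactant end of the path, by 1.1 kcal/mol. A second case: going from the gas phase to the SMD (solvation model based on density) continuum model of toluene at B3LYP-D3(BJ)/def2-SVP, in electronic energy, moves the barrier, counted from the minimum at the reactant end of the path, by 0.5 kcal/mol: the two values count as about the same.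

Now the height itself. Level after level on the same structures (the saddle point and the minima on both sides, from B3LYP-D3(BJ)/def2-SVP), the barrier in enthalpy above the minimum at the reactant end of the path in the gas phase reads 22.9 kcal/mol at B3LYP-D3(BJ)/def2-SVP, 25.5 kcal/mol at M06-2X/6-311+G(d,p), 27.6 kcal/mol at M06-2X/6-31G(d), 24.6 kcal/mol at ωB97X-D/def2-SVP and 23.9 kcal/mol at B3LYP-D3(BJ)/def2-TZVP. The blind forecast of 42.0 kcal/mol for the barrier in enthalpy above the minimum at the reactant end of the path at B3LYP-D3(BJ)/def2-TZVP//B3LYP-D3(BJ)/def2-SVP in the gas phase was 18.1 kcal/mol too high.

Next we follow the hydrogen on its way across. The reactant has H9-C9 at 1.10 Å at the reactant end of the path. The saddle point has H9-C9 at 1.42 Å at the transition state. The forecast of 1.42 Å for H9-C9 was exactly right, which counts as a hit.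

We turn to the other side of the hydrogen. The product has H9-O8 at 0.98 Å at the product end of the path, and the optimised saddle point has H9-O8 at 1.23 Å at the transition state. The forecast of 1.22 Å for H9-O8 was 0.01 Å too short, which counts as a hit.

For the look of the transition state we need bond orders and charges, and charges are IAO charges and bond orders are Wiberg bond orders in the IAO basis, at B3LYP-D3(BJ)/def2-SVP. The two bonds to the moving hydrogen show a bond order of 0.42 for H9-C9 at the transition state and a bond order of 0.43 for H9-O8. Along the frame we read a bond order of 1.33 for C9-C6 and a bond order of 1.28 for C6-C4. Beside them stand a bond order of 1.41 for C4-C3 and a bond order of 1.39 for C3-O8. On the moving hydrogen the charges run from a charge of 0.16 e on H9 at the reactant end of the path to a charge of 0.27 e on H9 at the transition state. On the carbon it leaves they run from a charge of -0.40 e on C9 at the reactant end of the path to a charge of -0.50 e on C9 at the transition state.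

Now we put the two bonds to the hydrogen on one scale. H9-C9 stands at 57% of its change in bond order, and H9-O8 stands at 53% of its change in bond order. H9-C9 and H9-O8 are about equally far along at the transition state. Along the path the bonds change in one stage. On average the two forming and breaking bonds stand at 55% of their change in bond order at the transition state. The blind forecast that the transition state would be late does not hold: the saddle point is central.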